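Start with what sits on the reacting atoms, read straight from the drawing: `C/[CH:9]=[S+:3]/[O-:7].CC[C:2]#[C:5]C(=O)OC>>CC[C:2]1=[C:5](C(=O)OC)[O:7][S:3][C@H:9]1C`. As drawn, from left to right, this step is a 1,3-dipolar cycloaddition of a sulfine (a thiocarbonyl oxide) to an alkyne. In the sulfine, C9 carries a methyl group and one hydrogen and is drawn with a double bond to S3. S3 bears the formal positive charge and has a single bond to O7, a terminal oxygen with the formal negative charge. The three atoms form a short chain, with C9 at one end, O7 at the other and S3 in between. In the alkyne, C2 and C5 are the two carbons of the triple bond, and neither bears a hydrogen. C2 carries an ethyl group, whose methylene end is its neighbour. C5 carries the methyl ester group, whose carbonyl carbon is its neighbour. The ester group and the ethyl group appear unchanged on both sides of the arrow.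

Two bonds form. The new bond C9-C2 joins the carbon end of the sulfine to the alkyne carbon with the ethyl group. The new bond O7-C5 joins the oxygen end of the sulfine to the alkyne carbon with the ester group. C9-S3 drops to a single bond. C2-C5 drops from a triple bond to a double bond. S3-O7 is drawn as a single bond on both sides of the arrow. What is new in the product is a five-membered ring that holds a carbon-carbon double bond and has no formal charges. C9 is now a drawn stereocentre, bearing S3, C2, its methyl group and its hydrogen.

Both barriers count from the separated molecules, at B3LYP-D3(BJ)/def2-SVP in the gas phase, with geometries and harmonic frequencies of that level; in this class two molecules meet at the saddle point. Zero-point energy is what a molecule's vibrations keep at absolute zero; a barrier takes in its change from starting point to saddle point. A correction of +1.0 kcal/mol leads from 11.1 kcal/mol in electronic energy to 12.1 kcal/mol with zero-point energy. In the 615 reactions counted for this class the median correction is +1.0 kcal/mol, four in five from +0.7 kcal/mol to +1.3 kcal/mol. What to try on a further reaction of the class: add 1.0 kcal/mol, allow a margin of 0.3 kcal/mol; at least four cases in five stayed inside that. For this reaction the sum is 12.1 kcal/mol, the computed barrier 12.1 kcal/mol: a gap of 0.0 kcal/mol, inside the margin.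

How often such an estimate holds was counted on some computed cases of the class; for further cases it may hold less often.

Oxidised sulfur needs a larger basis than def2-SVP. With the geometries unchanged, a better level, ωB97M-V/def2-TZVP, gives this step an electronic barrier of 21.3 kcal/mol.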